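`CO/[CH:8]=[CH:1]/[CH:6]=[CH2:4].C/[CH:3]=[CH:7]/[N+](=O)[O-]`

Two bonds have to be made, C4-C3 and C8-C7, and as drawn none is broken outright: C4-C6, C1-C8 and C3-C7 each drop to a single bond, and C6-C1 rises to a double bond. The diene `[CH2:4]=[CH:6]/[CH:1]=[CH:8]/OC` is the same in both reactions, with its methoxy group on C8. Its partner carries a methyl group on C3 in both, and on C7 either a nitro group, in `C/[CH:3]=[CH:7]/[N+](=O)[O-]`, or a cyano group, in `C/[CH:3]=[CH:7]/C#N`. In each product a ring of six carbons closes through C8, C1, C6, C4, C3 and C7.

The one change stands on an atom that gains a bond: C7 is an end of C8-C7 and the neighbour of C3, an end of C4-C3. A sceptic has to ask several things before granting the change any effect. Does the barrier differ at all, and by how much? Does a difference show at C8-C7, at C4-C3, or at both? Does the charge on C7 differ? Where does each reaction end?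

A word on the energies: what follows is electronic energy at ωB97M-V/def2-TZVP on geometries from B3LYP-D3(BJ)/def2-SVP in the gas phase wherever nothing else is named, with each barrier counted from the separated molecules. For the barrier, the calculation finds that from the cyano member to the nitro member the barrier in electronic energy above the separated molecules at ωB97M-V/def2-TZVP//B3LYP-D3(BJ)/def2-SVP in the gas phase goes down by 3.9 kcal/mol, from 18.7 kcal/mol to 14.8 kcal/mol. The place of the change is still open, and the transition states come next. Charges and the progress of bonds need a definition: the bond orders are of Wiberg's kind, in the IAO basis and the charges are IAO charges, at B3LYP-D3(BJ)/def2-SVP. In both members the reacting atoms form a ring of six atoms, exo.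

The group stands on C7. The bond to ask about next is C8-C7. How long is it in each case? In the optimised structures, C8-C7 at the transition state of the nitro member, 2.71 Å, is longer than that bond at the transition state of the cyano member, 2.58 Å. Does the atom carrying the group hold the same charge in the two? As computed, the charge on C7 at the transition state of the nitro member, -0.17 e, is more positive than that at the transition state of the cyano member, -0.26 e. That leaves C4-C3 and the other reacting carbons: the two members are about the same in the C4-C3 distance, the charge on C4, the charge on C8 and the charge on C3, all at the transition state.

Which new bond has come further in each member? At the transition state of the cyano member, C4-C3 is further along than C8-C7, and at the transition state of the nitro member, C4-C3 is further along than C8-C7. How far along the path do these structures lie? The transition state is early in both members.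

Where does each reaction end? In the calculation, the reaction energy in electronic energy between the separate, relaxed molecules of the two sides at ωB97M-V/def2-TZVP//B3LYP-D3(BJ)/def2-SVP in the gas phase for the nitro member, -44.1 kcal/mol, is lower than that for the cyano member, -40.5 kcal/mol. What do the barriers come to at the level of the geometries? By the same calculation, the barrier in electronic energy above the separated molecules at B3LYP-D3(BJ)/def2-SVP in the gas phase for the cyano member, 12.0 kcal/mol, is higher than that for the nitro member, 6.1 kcal/mol.

Does the barrier go along with the C8-C7 distance in this pair?

In this pair the lower barrier in electronic energy above the separated molecules at ωB97M-V/def2-TZVP//B3LYP-D3(BJ)/def2-SVP in the gas phase goes with the longer C8-C7 distance at the transition state.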